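Question: which bonds change when this nitrone and this alkyne combine, and how far is the barrier of such a step corrected?

The ring of atoms in which the bonds change belongs to the saddle point of this reaction, drawn here from left to right: `C=CC[N+:6](=[CH2:3])[O-:4].CCOC(=O)[C:9]#[CH:8]>>C=CC[N:6]1[CH2:3][CH:8]=[C:9](C(=O)OCC)[O:4]1`. As drawn, from left to right, this step is a 1,3-dipolar cycloaddition of a nitrone to an alkyne.

At the saddle point that ring holds five atoms, in the order C3, N6, O4, C9, C8 and back to C3. The nitrone `C=CC[N+:6](=[CH2:3])[O-:4]` supplies three of them. N6 carries a formal positive charge, stands in a double bond to the methylene carbon C3, and holds O4 by a single bond; O4 carries the formal negative charge. The third substituent on N6 is an allyl group, and its carbon-carbon double bond stands outside the reacting atoms, drawn the same on both sides of the arrow. The alkyne `CCOC(=O)[C:9]#[CH:8]` supplies the other two atoms. C8 is its terminal carbon and bears one hydrogen; C9 is the inner carbon of the triple bond and bears the ethyl ester group, attached through the carbonyl carbon.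

Two bonds form. C3-C8 joins the methylene carbon of the nitrone to the terminal carbon of the alkyne, and O4-C9 joins the oxygen of the nitrone to the carbon that bears the ester group. In the same step C3-N6 drops to a single bond and C8-C9 drops to a double bond.

New in the product `C=CC[N:6]1[CH2:3][CH:8]=[C:9](C(=O)OCC)[O:4]1` is a five-membered ring of N6, C3, C8, C9 and O4, in which C3 is a methylene carbon, C8 bears its hydrogen, C9 bears the ester group, and N6, now neutral, bears the allyl group.

B3LYP-D3(BJ)/def2-SVP for energies, geometries and harmonic frequencies alike, ideal gases at 298.15 K and 1 atm each; in this class two molecules meet at the saddle point, and barriers count from the separated molecules. Added here are the changes in zero-point energy and thermal enthalpy and the entropy term, which is minus the temperature times the change in entropy. The barrier goes from 2.4 kcal/mol in electronic energy to 15.6 kcal/mol in free energy: by +13.2 kcal/mol. The entropy term alone comes to +12.5 kcal/mol: at the saddle point two molecules move as one unit, and free motion has turned into vibration. In the 201 reactions counted for this class the median correction is +13.1 kcal/mol, four in five from +12.0 kcal/mol to +14.2 kcal/mol; here it lies inside that range. For a further reaction of the class: its electronic barrier plus 13.1 kcal/mol, margin 1.1 kcal/mol: enough in at least four of five counted reactions. This reaction's own sum, 15.5 kcal/mol, misses the computed 15.6 kcal/mol by 0.1 kcal/mol: inside the margin.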